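`COC[C@@H]1C[C@H:4]2[N:2]=[N:1][C@@H:3]1[CH:5]=[N:6]2>>COC[C@@H]1C[CH:4]=[N:6][CH:5]=[CH:3]1.[N:1]#[N:2]`

`C1C[C@H:4]2[N:2]=[N:1][C@@H:3]1[CH:5]=[N:6]2>>C1C[CH:4]=[N:6][CH:5]=[CH:3]1.[N:1]#[N:2]`

As drawn, from left to right, either reaction is a retro-Diels-Alder loss of dinitrogen from the bridged adduct of an azine and an alkene or allene.

The methoxymethyl member and the hydrogen member share one bridged bicycle, in which the bridgehead carbons C3 and C4 are joined by three bridges of two atoms each. The azo bridge runs from C3 through N1 and N2 to C4, the imine bridge runs from C3 through C5 and N6 to C4, and the third bridge consists of two saturated carbons. Each reaction breaks two bonds, C3-N1 and N2-C4, and no bond forms between atoms that were apart. N1-N2 rises to a triple bond, and N1 and N2 leave as dinitrogen. C3-C5 rises to a double bond, C4-N6 rises to a double bond, and N6-C5 drops to a single bond. The other product is a six-membered ring of C3, C5, N6, C4 and the two saturated carbons. The one group that is changed sits on the saturated carbon bonded to C3: methoxymethyl in the methoxymethyl member, hydrogen in the hydrogen member. That carbon keeps all its bonds as drawn and stands next to C3, an atom that loses a bond. The remaining saturated carbon, a methylene, is bonded to C4.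

All barriers here are electronic energies from one level, B3LYP-D3(BJ)/def2-SVP; for either member a barrier is the height above the reactant at its lowest located minimum; both media use one set of geometries, optimised in the gas phase; two barriers that lie 1.0 kcal/mol or less apart count as too close to call.

In the gas phase one finds a barrier of 9.1 kcal/mol for the methoxymethyl member and of 7.7 kcal/mol for the hydrogen member; between the two lies a gap of 1.4 kcal/mol, the hydrogen member being the lower.

The methoxymethyl member comes to a barrier of 10.5 kcal/mol in a conductor-like polarizable continuum model of acetonitrile, the hydrogen member to one of 9.7 kcal/mol; at 0.8 kcal/mol apart the two are too close to call.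

From the gas phase to the conductor-like model of acetonitrile the methoxymethyl member's barrier moves by +1.4 kcal/mol and the hydrogen member's by +2.0 kcal/mol: the gap (the hydrogen member's barrier less the methoxymethyl member's) goes from -1.4 kcal/mol to -0.8 kcal/mol and so moves by 0.6 kcal/mol.

Over 416 counted pairs, made of 385 reactions of this class, a gap moves by 0.1 kcal/mol in the median where a barrier moves by 1.7 kcal/mol (sizes alone), and by 0.3 kcal/mol or less in eight pairs of ten; where the gap is called in the gas phase, in 71 pairs, the order holds in the conductor-like model of acetonitrile in 44, turns in none and is too close to call in 27; this pair is among those counted.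

For a further pair of this class, the gap in the gas phase carries over to the conductor-like model of acetonitrile as it is, within 0.3 kcal/mol in eight cases of ten; against a gap's 0.1 kcal/mol, a barrier's own median move is 1.7 kcal/mol: twice as much or more; how true the continuum model is lies outside these numbers.

For this pair the gap's move is 0.6 kcal/mol: beyond the 0.3 kcal/mol that covers eight cases of ten; the pair's order, called in the gas phase, comes too close to call in the conductor-like model of acetonitrile.

How often such an estimate holds was counted on some computed cases of the class; for further cases it may hold less often.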